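`COC(=O)C[C:5]#[N+:1][S-:8].CC(=O)O[CH:4]=[CH2:7]>>COC(=O)C[C:5]1=[N:1][S:8][C@H:4](OC(C)=O)[CH2:7]1`

`Clc1ccc([C:5]#[N+:1][S-:8])cc1.CC(=O)O[CH:4]=[CH2:7]>>CC(=O)O[C@@H:4]1[S:8][N:1]=[C:5](c2ccc(Cl)cc2)[CH2:7]1`

Each of the two reactions drawn here, read from left to right, is a 1,3-dipolar cycloaddition of a nitrile sulfide to an alkene.

Only the group on C5 differs between these two reactions. In the (methoxycarbonyl)methyl member, C5 carries a methylene carbon, and that carbon carries a methyl ester. In the 4-chlorophenyl member, C5 carries a benzene ring directly, with a chlorine on the ring carbon opposite the point of attachment. Each nitrile sulfide is drawn as a chain of three atoms: C5 triple-bonded to N1, N1 with a positive formal charge, and S8 at the end with a negative one. The alkene partner in both members is vinyl acetate. Its C4 holds the acetate oxygen, and C7 is the bare methylene end.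

Two bonds form in both reactions: C5-C7 and S8-C4. C7-C4 drops to a single bond, and C5-N1, triple as drawn in the reactant, is double in the product. The changed group stands directly on C5, an atom that takes a new bond; the ester carbon of the one member and the chlorine of the other lie further off.

Each product is a five-membered ring of one sulfur, one nitrogen and three carbons. Reading round it from S8, the ring runs through N1, C5, C7 and C4 and back to S8. N1 and C5 share the ring's double bond, C5 keeps the varied group, and C4 holds the acetate oxygen and a hydrogen.

Gaps of 1.0 kcal/mol or less are left uncalled; both levels are asked on one set of geometries, optimised at B3LYP-D3(BJ)/def2-SVP; both members' barriers are counted from the separated molecules; every barrier below is an electronic energy in the gas phase.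

At M06-2X/def2-TZVP the barrier is 8.2 kcal/mol for the (methoxycarbonyl)methyl member and 9.4 kcal/mol for the 4-chlorophenyl member: the two lie 1.2 kcal/mol apart, and the (methoxycarbonyl)methyl member has the lower barrier.

The (methoxycarbonyl)methyl member's barrier stands at 7.1 kcal/mol and the 4-chlorophenyl member's at 8.2 kcal/mol at ωB97M-V/def2-TZVP; between the two lies a gap of 1.1 kcal/mol, the (methoxycarbonyl)methyl member being the lower.

Set against M06-2X/def2-TZVP, ωB97M-V/def2-TZVP moves the (methoxycarbonyl)methyl member's barrier by -1.1 kcal/mol and the 4-chlorophenyl member's by -1.2 kcal/mol; the gap between the two, counted as the 4-chlorophenyl member's barrier less the (methoxycarbonyl)methyl member's, changes from +1.2 kcal/mol to +1.1 kcal/mol, by 0.1 kcal/mol.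

Among 1,039 counted pairs that 586 reactions of the class form, the same change of level moves a barrier by 1.3 kcal/mol in the median and a pair's gap by 0.3 kcal/mol, sizes without sign; eight of ten gaps move by 0.5 kcal/mol or less; 696 of the pairs have a gap that is called at M06-2X/def2-TZVP: at ωB97M-V/def2-TZVP the order is kept in 641 of these, turned round in none and too close to call in 55; this pair is among those counted.

Where a further pair of the class comes in, the gap at M06-2X/def2-TZVP carries over to ωB97M-V/def2-TZVP as it is, within 0.5 kcal/mol in eight cases of ten; a single barrier is another matter: its median move, 1.3 kcal/mol, is at least twice the gap's, 0.3 kcal/mol; how true either level is lies outside these numbers.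

With 0.1 kcal/mol, the move of this pair's gap lies within the 0.5 kcal/mol that eight of ten keep; the pair's order holds: the (methoxycarbonyl)methyl member has the lower barrier at M06-2X/def2-TZVP and at ωB97M-V/def2-TZVP.

How often such an estimate holds was counted on some computed cases of the class; for further cases it may hold less often.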